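How high is the barrier that stands between this aryl radical and its new ring? Let us put the step on the board: `C(c1cccc2c1ccc(-c1c3c(N)n[nH]c3ccc1)c2)(=O)N(c1[c:1]c(C)ccc1F)C[CH:4]=[CH2:6]>>C1[CH:4][CH2:6][c:1]2c(c(ccc2C)F)N1C(=O)c1c2c(cc(-c3cccc4c3c(N)n[nH]4)cc2)ccc1`. The drawing shows a six-membered ring closure by an aryl radical onto an allyl group.

What can we read off the drawing? C1 is the radical carbon of the aryl ring. Its two ring neighbours are the carbon bearing the methyl group and the carbon bearing the nitrogen, and the fluorine stands on the next ring carbon beyond that nitrogen-bearing carbon. The nitrogen carries a carbonyl group and the allyl group. In the allyl group, one methylene links the nitrogen to C4, and C6 is the terminal carbon. The new bond is C6-C1. C6-C4 turns into a single bond. C4 is the radical carbon in the product as drawn.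

We begin with the alkene: the reactant has C6-C4 measuring 1.32 Å in the path's first minimum. How far apart are C6 and C1 at the saddle point, and what does C6-C4 look like there? We find C6-C1 measuring 2.34 Å in the transition state, with C6-C4 of length 1.35 Å at the saddle point. The new ring shows C6-C1 measuring 1.51 Å at the path's product end and C6-C4 measuring 1.49 Å in the path's last minimum.

Now for the energies: the zero is the starting minimum, in gas-phase free energy (Grimme's treatment of low modes, at 298 K and 1 atm). The origin of both energies and geometries is OrbMol v2 (a neural network potential). For this ring closure the calculation gives a 4.7 kcal/mol barrier. And where does the step come out? For the whole step we have a -37.8 kcal/mol reaction energy from the first minimum to the last. The barrier belongs to one starting conformer. The potential imitates ωB97M-V in def2-TZVPD.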